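The question: which features set apart the endo and exo paths by which `C/C=C/C=C/C` adds to `CC/C=N/C`, and what barrier does each path have?

Start from the labelled structures. The diene `C/[CH:1]=[CH:9]/[CH:6]=[CH:8]/C` carries one methyl group on each of its end carbons, C1 and C8, while its two inner carbons, C9 and C6, carry only hydrogen. The imine `CC/[CH:5]=[N:7]/C` has an ethyl group and a hydrogen on its carbon C5 and a methyl group on its nitrogen N7. Neither molecule holds a ring or a formal charge.

The reaction as drawn is `C/[CH:1]=[CH:9]/[CH:6]=[CH:8]/C.CC/[CH:5]=[N:7]/C>>CC[C@@H:5]1[C@H:1](C)[CH:9]=[CH:6][C@H:8](C)[N:7]1C`. C1 meets C5, and C8 meets N7. The new bonds are C1-C5 and C8-N7. The product ring has six atoms: C1, C9, C6, C8, N7 and C5. In the drawn product C5-N7 drops to a single bond, C1-C9 and C6-C8 drop to single bonds, and C9-C6 rises to a double bond. The methyl group of C1 now stands on the ring carbon next to the ethyl-bearing C5, and the methyl group of C8 stands on the ring carbon next to the methylated N7.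

Both paths make the same two bonds from the same two molecules, and they go by different names. The endo path leads to `CC[C@@H:5]1[C@H:1](C)[CH:9]=[CH:6][C@H:8](C)[N:7]1C` and the exo path to `CC[C@@H:5]1[C@@H:1](C)[CH:9]=[CH:6][C@@H:8](C)[N:7]1C`. These two drawings differ in the configuration at C1 and C8.

The forecaster reasoned that the imine offered no conjugating group that could favour the endo arrangement. The forecaster thought that the two paths would differ by the contacts of their alkyl groups with the diene. It judged that the methyl groups on C1 and C8 would lean away from the imine on either path. The endo path would bring the ethyl group close to C9 and C6. The exo path would put the nitrogen methyl group there instead, and the forecaster judged that group the smaller of the two. The forecaster expected that the exo path would have the lower barrier, and that the gap would come down to ethyl against methyl plus the lone pair.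

The setting, unless another is named: electronic energy, ωB97M-V/def2-TZVP//B3LYP-D3(BJ)/def2-SVP, the gas phase, with a barrier measured from the separated molecules.

The blind forecast that the exo path would have the lower barrier holds: the barrier in electronic energy above the separated molecules at ωB97M-V/def2-TZVP//B3LYP-D3(BJ)/def2-SVP in the gas phase on the endo path, 26.6 kcal/mol, is higher than that on the exo path, 24.0 kcal/mol. On the size of the gap, the blind forecast of 1.5 kcal/mol for the gap by which the exo path would lie below the other, both barriers taken in electronic energy above the separated molecules at ωB97M-V/def2-TZVP//B3LYP-D3(BJ)/def2-SVP in the gas phase, came out 1.1 kcal/mol too small, which counts as a hit.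

In the calculation, the exo path is favoured over the endo path, of the paths computed, and the barrier in electronic energy above the separated molecules at ωB97M-V/def2-TZVP//B3LYP-D3(BJ)/def2-SVP in the gas phase of the exo path lies 2.6 kcal/mol below that of the endo path. A second pair of barriers comes from the geometry level itself: the barrier in electronic energy above the separated molecules at B3LYP-D3(BJ)/def2-SVP in the gas phase on the endo path, 21.1 kcal/mol, is higher than that on the exo path, 18.8 kcal/mol. Turning to the two products, the reaction energy in electronic energy between the separate, relaxed molecules of the two sides at ωB97M-V/def2-TZVP//B3LYP-D3(BJ)/def2-SVP in the gas phase on the endo path, -28.2 kcal/mol, and that on the exo path, -29.1 kcal/mol, are about the same.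

Next come the transition states, each with its ring of six reacting atoms. Bond orders are Wiberg bond orders in the IAO basis, at B3LYP-D3(BJ)/def2-SVP. The transition state is central in both paths. The endo saddle point shows C1-C5 at 2.17 Å and C8-N7 at 2.07 Å at the endo transition state. At the endo transition state, C8-N7 and C1-C5 are about equally far along. The exo saddle point shows C1-C5 at 2.26 Å and C8-N7 at 2.01 Å at the exo transition state. Across the pair, the two paths are about the same in the share of its change in bond order that C1-C5 has made and the share of its change in bond order that C8-N7 has made, all at the transition state.

The two new bonds can now be set side by side, one at a time. For the bond between the carbons, C1-C5 at the endo transition state, 2.17 Å, is shorter than that bond at the exo transition state, 2.26 Å. For the bond to nitrogen, C8-N7 at the endo transition state, 2.07 Å, is longer than that bond at the exo transition state, 2.01 Å.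

Does the C8-N7 distance at the transition state go along with the barrier here?

In this pair the lower barrier in electronic energy above the separated molecules at ωB97M-V/def2-TZVP//B3LYP-D3(BJ)/def2-SVP in the gas phase goes with the shorter C8-N7 distance at the transition state.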